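`COC(=O)[C:3]1=[C:6](C(F)(F)F)[N:8](C)[C:4](=[O:2])[C:10]1=O>>COC(=O)[C:3](/[C:6](C(F)(F)F)=[N:8]/C)=[C:10]=O.[C-:4]#[O+:2]`

`CCC[C:6]1=[C:3](C(=O)OC)[C:10](=[O:5])[C:4](=[O:2])[N:8]1C>>CCC/[C:6]([C:3](C(=O)OC)=[C:10]=[O:5])=[N:8]\C.[C-:4]#[O+:2]`

The two reactions drawn here belong to one class: read from left to right, each is a loss of carbon monoxide from a pyrrole-2,3-dione to an imidoylketene.

What stays the same in the trifluoromethyl member and the propyl member is the core of the reactant: a five-membered ring that holds one nitrogen and four carbons. N8 carries a methyl group and is bonded to C4 and C6. C4 is a carbonyl carbon with O2 and is bonded to C10, which is a second carbonyl carbon. C10 is bonded to C3, which carries a methyl ester group, and C3 is joined to C6 by a double bond.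

In both members two bonds break, N8-C4 and C4-C10, and no new bond is drawn between separate atoms. These two are the ring bonds of C4, which leaves with O2 as carbon monoxide, and the ring opens. In the same step, N8-C6 rises to a double bond, C10-C3 rises to a double bond, C4-O2 rises to a triple bond, and C3-C6 drops to a single bond.

The one group that differs stands on C6: a trifluoromethyl group in the trifluoromethyl member, a propyl group in the propyl member. C6 is directly bonded to N8, an atom of a breaking bond, and is itself an end of two bonds that change from double to single or single to double.

Each member gives carbon monoxide and an open-chain imidoylketene, in which C10 is the ketene carbon on C3, and C6 carries the varied group and the imine nitrogen N8 with its methyl group.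

The geometries come from B3LYP-D3(BJ)/def2-SVP for both levels; the two barriers have one kind of zero: the reactant at its lowest located minimum; the kind of energy and the medium stay the same throughout: electronic energy, in the gas phase; two barriers that lie 1.0 kcal/mol or less apart count as too close to call.

At B3LYP-D3(BJ)/def2-SVP the calculation gives 43.3 kcal/mol for the trifluoromethyl member and 48.4 kcal/mol for the propyl member; between the two lies a gap of 5.1 kcal/mol, the trifluoromethyl member being the lower.

The trifluoromethyl member comes to a barrier of 41.1 kcal/mol at ωB97M-V/def2-TZVP, the propyl member to one of 45.1 kcal/mol, a gap of 4.0 kcal/mol with the trifluoromethyl member as the lower.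

The change from B3LYP-D3(BJ)/def2-SVP to ωB97M-V/def2-TZVP moves the trifluoromethyl member's barrier by -2.2 kcal/mol and the propyl member's by -3.3 kcal/mol; the gap between the two, counted as the propyl member's barrier less the trifluoromethyl member's, changes from +5.1 kcal/mol to +4.0 kcal/mol, by 1.1 kcal/mol.

Among 202 counted pairs that 139 reactions of the class form, a barrier's move has a median size of 2.7 kcal/mol, a gap's move one of 0.5 kcal/mol, and eight of ten gaps move by no more than 1.0 kcal/mol; of the 139 pairs whose gap is called at B3LYP-D3(BJ)/def2-SVP, the order is kept at ωB97M-V/def2-TZVP by 118, turned round by none and too close to call for 21; the count holds this pair too.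

As for a further pair of this class, the gap at ωB97M-V/def2-TZVP is estimated as the gap at B3LYP-D3(BJ)/def2-SVP, plus or minus 1.0 kcal/mol in eight cases of ten; a single barrier is another matter: its median move, 2.7 kcal/mol, is at least twice the gap's, 0.5 kcal/mol; the 1.0 kcal/mol comes from the spread of the gaps' moves and holds nothing of the error of either level.

This pair's own move of the gap, 1.1 kcal/mol, lies beyond the 1.0 kcal/mol of eight in ten; the pair's order holds: the trifluoromethyl member has the lower barrier at B3LYP-D3(BJ)/def2-SVP and at ωB97M-V/def2-TZVP.

How often such an estimate holds was counted on some computed cases of the class; for further cases it may hold less often.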